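`C=[C:8](/[N:1]=[CH:9]\C)[CH3:2]`

C2-N1 has to be made and C2-C8 has to be broken in `C=[C:8](/[N:1]=[CH:9]\C)[CH3:2]>>C=[C-:8]/[N+:1](=[CH:9]\C)[CH3:2]`. A carbon-nitrogen bond forms and a carbon-carbon bond breaks: this step and the other members of its class, steps that start from one molecule, taken from two public data sets and computed anew, share this pattern of bonds. The class takes in which changing bonds share an atom and leaves out all else in a structure; in size the members go up to 10 non-hydrogen atoms.

What is the reactant? It is one neutral open-chain molecule of five carbons and one nitrogen. N1 stands inside the chain: a single bond joins it to C8 and a double bond joins it to C9.

What sits at C8, the carbon that holds C2 in the reactant? It has three neighbours and no hydrogen: a terminal methylene carbon held by a double bond, the methyl carbon C2, and N1.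

What sits at C9 and at C2? C9 carries one hydrogen and a second methyl group beside its double bond to N1. C2 carries three hydrogens, and C8 is its one neighbour other than hydrogen.

What is new in the product? C2-N1 is the new bond. N1 now has three carbon neighbours, C2, C8 and C9, and bears a formal positive charge. C2-C8 is lost, and C8 bears a formal negative charge, with N1 and the methylene carbon as its two neighbours.

In this class one molecule passes through the saddle point; level, geometries and harmonic frequencies: B3LYP-D3(BJ)/def2-SVP, gas phase; both barriers count from the minimum at the reactant end of the path. Vibrations keep half a quantum each even at absolute zero: the zero-point energy; its change on the way to the saddle point goes into the barrier. A correction of -3.5 kcal/mol leads from this step's barrier of 98.2 kcal/mol in electronic energy to 94.7 kcal/mol with zero-point energy. Over 250 counted steps of the class: a median correction of -2.1 kcal/mol, -3.1 kcal/mol to -1.7 kcal/mol for four in five; this step's correction lies under that range. For a further step of the class: its electronic barrier less 2.1 kcal/mol, margin 1.0 kcal/mol: enough in at least four of five counted steps. On this step the rule predicts 96.1 kcal/mol, the calculation finds 94.7 kcal/mol, 1.4 kcal/mol away, outside the margin.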